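`C[SiH:9](C)[C@H:7]1[CH:3]=[CH:5][CH:2]=[C:4]1c1ccoc1`

Si9-C4 has to form and Si9-C7 has to break in `C[SiH:9](C)[C@H:7]1[CH:3]=[CH:5][CH:2]=[C:4]1c1ccoc1>>C[SiH:9](C)[C@@:4]1(c2ccoc2)[CH:7]=[CH:3][CH:5]=[CH:2]1`. Take nothing on trust and read the drawing atom by atom. The ring is five-membered: C7, C3, C5, C2 and C4, with C4 joined back to C7. On the left, C7 carries the dimethylsilyl group and a hydrogen, C4 carries the furan ring, and the double bonds are C3-C5 and C2-C4. On the right, C4 carries both the furan ring and the silyl group, C7 keeps its hydrogen, and the double bonds are C7-C3 and C2-C5. C7 and C4 are neighbours in the ring, so the silicon atom ends up on the adjacent ring carbon. The silicon atom bears two methyl groups and one hydrogen on both sides. The furan ring stands on C4 on both sides, and none of its bonds is among those that change. The ring carbons have to answer for the rest: C7-C3 rises to a double bond, C2-C5 rises to a double bond, C4-C2 drops to a single bond and C5-C3 drops to a single bond.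

The step drawn here, read from left to right, is a [1,5]-sigmatropic shift of a silyl group around a cyclopentadiene ring.

A name is only a name, and a sceptic wants lengths and energies. Barriers are counted from the minimum at the reactant end of the path; unless something else is named they are given in electronic energy, in the gas phase, at B3LYP-D3(BJ)/def2-SVP. By bond order is meant the Wiberg bond order in the IAO basis, by charge the IAO charge.

Si9 is the atom to watch. How long are Si9-C4 and Si9-C7 at the opening of the stretch, and what bond orders do they carry? 1% into the stretch of the path in which the bonds change, the electronic energy at B3LYP-D3(BJ)/def2-SVP in the gas phase stands at 6.5 kcal/mol above the minimum at the reactant end of the path; Si9-C4 is 2.62 Å long (bond order 0.06), Si9-C7 is 1.97 Å long (0.72).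

Where does the transition state lie? The transition state lies at 50% of the stretch of the path in which the bonds change. Judged by how far the bond changes have come, the transition state is central.

Does Si9 belong to C7 or to C4 at that point? 50% into the stretch of the path in which the bonds change, the electronic energy at B3LYP-D3(BJ)/def2-SVP in the gas phase stands at 16.4 kcal/mol above the minimum at the reactant end of the path; Si9-C4 is 2.22 Å long (bond order 0.36), Si9-C7 is 2.21 Å long (0.39). The point at 50% of that stretch is not the path's end: its energy stands 10.6 kcal/mol above the minimum at the product end of the path. The calculation gives a 5.8 kcal/mol reaction energy in electronic energy between the minima at the two ends of the path at B3LYP-D3(BJ)/def2-SVP in the gas phase.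

How high is the barrier, and what does a second level give for it? The path itself has a 16.4 kcal/mol barrier in electronic energy above the minimum at the reactant end of the path at B3LYP-D3(BJ)/def2-SVP in the gas phase. Beside it stands a 14.3 kcal/mol barrier in electronic energy above the minimum at the reactant end of the path at ωB97M-V/def2-TZVP//B3LYP-D3(BJ)/def2-SVP in the gas phase.

How many stages does the path run in? The path runs in one stage.

Do Si9-C7 and Si9-C4 change together or one after the other? Along the path Si9-C7 and Si9-C4 change together.

And where does each of the two bonds reach its midpoint? Si9-C4 reaches half of its change at 51% of the stretch of the path in which the bonds change, and Si9-C7 reaches half of its change at 49% of that stretch.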